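Look at `C#[C:8][CH:1](C)[C:6](N)=[O:4]` with me, and start with what sits around the reacting atoms. C1 is a carbon that carries a methyl group, a hydrogen, the ethynyl group through C8, and the amide carbon C6. C6 in turn bears the amino group and is doubly bonded to O4. C8 is one end of a triple bond whose other end carries a hydrogen. Now look at the product, `C#[C:8][O:4]/[C:6](N)=[CH:1]\C`. What has to happen? The ethynyl group moves from carbon to oxygen: C1-C8 breaks and C8-O4 forms. As drawn, C1-C6 rises to a double bond and C6-O4 drops to a single bond. The reacting atoms C1, C6, O4 and C8 make a ring of four atoms at the transition state, and nothing from outside the molecule takes part.

What would you guess from the drawings alone? A forecaster who saw only the structures reasoned that C8 would have to let go of C1 for the migrating carbon to reach the oxygen. It therefore expected C1-C8 to loosen ahead of the making of C8-O4. The forecaster pictured one bridged saddle, and it expected the path to run in one continuous stage with no hidden intermediate. The forecaster thought that the product would lie above the reactant in energy, since the stabilisation of the amide would be partly given up. From that it inferred that the transition state should be pushed toward the product side. The forecaster judged such shifts to be costly, and it thought that the ethynyl group would ease the migration only somewhat.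

Now walk along the path. Two conventions come with us: unless something else is named, an energy here is an electronic energy at B3LYP-D3(BJ)/def2-SVP in the gas phase, and a barrier is counted from the minimum at the reactant end of the path, and the bond orders are of Wiberg's kind, in the IAO basis. Stop in the middle of the stretch and look at the two bonds that C8 holds to its partners: at 50% of the stretch of the path in which the bonds change the electronic energy at B3LYP-D3(BJ)/def2-SVP in the gas phase is 85.3 kcal/mol above the minimum at the reactant end of the path, with C8-O4 at 1.52 Å (bond order 0.70), C1-C8 at 1.74 Å (0.76). How do the two bonds stand in sequence? The blind forecast that C1-C8 would change before C8-O4 along the path does not hold: along the path C1-C8 lags behind C8-O4.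

Where does the top of the climb lie? The transition state lies at 66% of the stretch of the path in which the bonds change. On its position, the blind forecast that the transition state would be late holds: judged by how far the bond changes have come, the transition state is late. The height of that point comes out as a 91.1 kcal/mol barrier in electronic energy above the minimum at the reactant end of the path at B3LYP-D3(BJ)/def2-SVP in the gas phase. A second functional on the same geometry yields a 93.9 kcal/mol barrier in electronic energy above the minimum at the reactant end of the path at ωB97M-V/def2-TZVP//B3LYP-D3(BJ)/def2-SVP in the gas phase. As for the height, the blind forecast of 62.0 kcal/mol for the barrier in electronic energy above the minimum at the reactant end of the path at B3LYP-D3(BJ)/def2-SVP in the gas phase lies 29.1 kcal/mol under the calculated value.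

Beyond the top, keep your eye on the distance between C8 and C1 and on the contact of C8 with O4. Near the product end of the stretch the molecule looks like this: at 99% of the stretch of the path in which the bonds change the electronic energy at B3LYP-D3(BJ)/def2-SVP in the gas phase is 69.2 kcal/mol above the minimum at the reactant end of the path, with C8-O4 at 1.33 Å (bond order 1.07), C1-C8 at 2.36 Å (0.05). One question is left, the shape of the whole path, and here the blind forecast that the path would run in one stage holds: the path has a single stage.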